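Bonds to make and break, by label, for this step: `COc1cccc([C:8]2=[C:7](C#N)[C@H:3]3O[C@@H:6]2[CH:2]=[CH:4]3)c1>>COc1cccc(-[c:8]2[c:7](C#N)[cH:3]o[cH:6]2)c1.[CH:4]#[CH:2]`. The step drawn here, read from left to right, is a retro-Diels-Alder loss of an alkyne from a 7-oxanorbornadiene to a furan. Two bonds break, C3-C4 and C6-C2. No two atoms that stand apart in the reactant end up joined, so everything else is a change of order on bonds already there. Note to self: one neutral molecule on the left, two neutral molecules on the right, and no hydrogen moves.

Reactant first. Its carbon skeleton is a six-membered ring running C3, C7, C8, C6, C2, C4, and a bridging oxygen joins C3 to C6. C3 and C6 are the bridgeheads. Each bears one hydrogen and the oxygen; C3 is also bonded to C7 and C4, and C6 to C8 and C2. That leaves two carbon-carbon double bonds, one on each side of the bridge. C2-C4 is the unsubstituted one, with one hydrogen on C2 and one on C4. C7-C8 is the substituted one: C7 bears the cyano group, and C8 bears the aryl ring, whose methoxy group stands meta to C8. The cyano group, the aryl ring and the methoxy group take part in none of the bond changes, and the oxygen stays bonded to C3 and C6.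

Now the products. Cutting C3-C4 and C6-C2 frees the C2-C4 unit, and its double bond becomes the triple bond of acetylene. What stays behind is the five-membered ring of the oxygen, C3, C7, C8 and C6, which is now the furan. In it, C3-C7 and C8-C6 each rise to a double bond and C7-C8 drops to a single bond. C3 and C6 keep their hydrogens as the two ring carbons bonded to oxygen, with the cyano group and the aryl ring on the neighbouring carbons C7 and C8.

Counted from the reactant at its lowest located minimum: electronic energies, gas phase, geometries from B3LYP-D3(BJ)/def2-SVP throughout. At B3LYP-D3(BJ)/def2-SVP this step's barrier is 39.9 kcal/mol, at B3LYP-D3(BJ)/def2-TZVP 38.4 kcal/mol: a move by -1.5 kcal/mol. Eight of ten of the 193 steps of its class computed alike show a move between -2.4 kcal/mol and -1.2 kcal/mol, with a median of -1.6 kcal/mol: this step lies inside that span. For a next step of this class computed alike: add the class's median to the barrier at B3LYP-D3(BJ)/def2-SVP and allow for 0.8 kcal/mol: in eight of ten or more of these steps the sum lay that near the barrier at B3LYP-D3(BJ)/def2-TZVP. For this step too the sum came within the allowance: 38.3 kcal/mol, 0.1 kcal/mol from its barrier at B3LYP-D3(BJ)/def2-TZVP; taken as it is, the barrier at B3LYP-D3(BJ)/def2-SVP misses that at B3LYP-D3(BJ)/def2-TZVP by 1.5 kcal/mol; this step is itself among the 193 steps counted.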